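How high is the barrier for this step? I turn to the drawing.

`FC(F)(F)c1ccc(-c2ccsc2[CH:1]=[O:4])c(C(F)(F)F)c1.[RuH:3]<-1<-2<-3<-4<-5<-6(<-[cH]7[c]5(C)[cH]1[c]4(C)[cH]3[c]27C)[O]CC[NH:5]6C>>FC(F)(F)c1ccc(-c2ccsc2[CH2:1][OH:4])c(C(F)(F)F)c1.[Ru:3]<-1<-2<-3<-4<-56([O]CC[N:5]6C)<-[c]6(C)[cH]1[c]5(C)[cH]4[c]2([cH]36)C`

Arrows in the drawing mark atoms through which ligands lend electrons to the metal, and arrows from neighbouring carbons stand together for one side-on hold. Both geometries and energies come from OrbMol v2, which is a neural network potential. I read the organic partner. It is an aldehyde on a thiophene ring, with C1 as the carbonyl carbon and O4 as its oxygen. The neighbouring ring carbon carries a benzene ring with two trifluoromethyl groups. Now I read the metal partner. At the start Ru3 carries mesitylene and an amino alkoxide. Ru3 holds H3. The alkoxide oxygen, two carbons, N5 and Ru3 make a five-membered ring. N5 carries H5 and a methyl group. As drawn, the step is a transfer of two hydrogens, one from ruthenium and one from nitrogen, to a carbonyl group. In the drawing C1-H3 and O4-H5 form, and Ru3-H3 and N5-H5 break. The two drawn molecules make up one complex at the start and at the end.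

The forecaster had the drawing, the kind of step, the method and a note on the starting form, and no number. The forecaster reasoned that the hydride-like H3 would move from Ru3 to C1 in a concerted outer-sphere delivery while the acidic H5 moved from N5 to O4. It judged the metal hydride strongly donating, thanks to the electron-rich arene and the anionic alkoxide arm, and it took C1 as unhindered and fairly electrophilic. It reasoned that the thiophene ring and the twisted aryl group would have only a modest effect on that carbon. It expected a hydrogen bond from H5 to O4 in the starting complex to pre-organize the pair and activate the carbonyl, and it therefore looked for a low barrier. It expected an asynchronous, somewhat early saddle point, with the proton lagging, as O4 turns basic only once C1 has taken on H3. It weighed the new carbon-hydrogen and oxygen-hydrogen bonds against the loss of the hydride, and it reasoned that amido donation into the metal and a product alcohol still held to the complex would offset much of the cost. It settled on a nearly thermoneutral, slightly uphill step.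

Now I turn to the calculation. Only this one step of the cycle was calculated. I take the energies first. OrbMol v2 was fitted to ωB97M-V/def2-TZVPD, and a small network trained at this level on similar steps corrected the electronic energies. Here comes the answer to my question. Gas-phase electronic energy is meant, measured from the first minimum. The step needs a barrier of 8.9 kcal/mol. Only one starting conformer and arrangement of the partners was followed. The second minimum sits 2.2 kcal/mol below the first. I also read a return barrier of 11.1 kcal/mol. The electronic energies contain no zero-point energy, while a hydrogen moves in this step. For the barrier the forecast was 7.0 kcal/mol, 1.9 kcal/mol too low. For the end minus the start the guess was 1.0 kcal/mol, 3.2 kcal/mol too high.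

I look at the hydride now. At the top C1-H3 stands at 1.19 Å. At the top Ru3-H3 reads 2.01 Å. I follow the proton next. N5-H5 is 1.12 Å at the top. At the top O4-H5 is 1.42 Å. I check the frame around them. O4-C1 is 1.33 Å at the top. Ru3-N5 is 2.12 Å at the top. Then I read the angles. The angle Ru3-H3-C1 is 145° at the top. The angle N5-H5-O4 is 171° at the top. Where does each hydrogen stand at this point? The hydride still bridges metal and carbon at the saddle point, nearer to carbon, while the proton is on the move. I set the forecast beside these lengths. For C1-H3 at the saddle point the guess stood at 1.60 Å, 0.41 Å too long. For Ru3-H3 in the transition structure the forecast stood at 1.70 Å, 0.31 Å too short. I add some notes for myself. No bond lengths are given for the start and the end, as too few were checked. A stop on the way, at an ion pair in which only the hydride has moved, is not ruled out by this method, and it would mean a second saddle point.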